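Put the step on the board and read it with me: `C[C:4]#[N+:9][S-:5].C[C:2]1=[CH:3]CCCC1=O>>C[C:4]1=[N:9][S:5][C@@H:3]2CCCC(=O)[C@:2]12C`. What sits on the atoms that react? Start on the left. That molecule is a short chain of C4, N9 and S5, with a methyl group on C4. C4-N9 is drawn as a triple bond, N9 carries a formal positive charge, and S5, at the end of the chain, carries a formal negative charge. Now look at the molecule on the right. Its ring has six members and holds a ketone and one carbon-carbon double bond. That double bond is C2-C3. C2 bears a methyl group and is bonded directly to the carbonyl carbon of the ring. C3 bears one hydrogen and is bonded to a ring methylene group. Are the two alkene carbons alike? You can see at once that they are different: C2 has no hydrogen, and C3 has one.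

As drawn, from left to right, this step is a 1,3-dipolar cycloaddition of a nitrile sulfide to an alkene.

So what changes? Two bonds form, C4-C2 and S5-C3. Read those labels with care. The carbon with the methyl group on the chain joins the ring carbon that also has a methyl group, and the sulfur end of the chain joins the ring carbon with the hydrogen. C2-C3 drops to a single bond. C4-N9 drops from a triple bond to a double bond. No bond breaks outright, and the nitrogen-sulfur bond is drawn single on both sides.

What does the product look like? A new ring closes through C4, N9, S5, C3 and C2. The new ring has five members, and it shares one bond with the old six-membered ring. That shared bond is C2-C3. Where have the formal charges gone? The product shows none, on N9 or on S5. C2 now holds four carbons: its methyl group, the carbonyl carbon, C3 and C4. C3 holds S5, C2, the ring methylene group and its hydrogen. C4 keeps its methyl group and is now bonded to C2. The two methyl groups therefore stand on neighbouring atoms of the new ring, and the ketone, as drawn, stays next to C2 with its carbon-oxygen double bond unchanged.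

Energies are electronic, at B3LYP-D3(BJ)/def2-SVP in the gas phase, counted from the complex of the two partners; how far a bond has come means the share made of its change in Wiberg bond order between the path's two ends. 13.0 kcal/mol up to the saddle point, -24.6 kcal/mol from end to end of the path. At the saddle point C4-C2 measures 2.29 Å (bond order 0.26) and S5-C3 measures 2.51 Å (bond order 0.38). On the mean the two forming bonds have come 33% of their way at the saddle point; the 410 steps of its class computed alike show a median of 27%, eight of ten between 22% and 32%: this step lies at the upper edge of that span. Up to a reaction energy of -33.6 kcal/mol, their median, these steps make up the more downhill half, with saddle points at a median of 26%; the other half at 29%: in this class the bonds have come less far at the saddle points of the more downhill steps; this step is of the less downhill half. Its class beside two others computed alike, in the order of their median reaction energies; each gives that median and the median of how far the bonds have come at the saddle points: this step's own class, 410 steps: -33.6 kcal/mol, 27%; 142 steps of the kind a loss of carbon dioxide from a beta-lactone ([2+2] cycloreversion to an alkene): -14.7 kcal/mol, 59%; 508 steps of the kind a [1,5]-sigmatropic hydrogen shift: -3.4 kcal/mol, 49%. B3LYP-D3(BJ)/def2-SVP puts this step's reaction energy too high: on the same geometries ωB97M-V/def2-TZVP gives -34.9 kcal/mol. At ωB97M-V/def2-TZVP the median reaction energy for this step's class would be about -44 kcal/mol in place of -33.6 kcal/mol.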